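Student: In this ring closure, which carbon of the alkene has its charge changed most toward the positive side on the way to the transition state?

Tutor: `C/[CH:1]=[C:3](\C)C[N:2]=[C:5]=N>>[H]/N=[C:5]1/[N:2]2C[C:3]2(C)[CH:1]1C` The chain holds a trisubstituted alkene, a methylene group and a carbodiimide unit whose outer nitrogen bears hydrogen. Two bonds form, C1-C5 and C3-N2, and the product is a bicycle in which a three-membered ring and a four-membered ring share one edge.

Atom by atom, the IAO charge, at B3LYP-D3(BJ)/def2-SVP, in e at the reactant end of the path, then at the transition state, then at the product end: C1 -0.14, -0.17, -0.16; C3 -0.01, 0.14, 0.12; N2 -0.29, -0.36, -0.31; C5 0.32, 0.27, 0.26. C3 is the alkene carbon that bears a methyl group and the methylene group leading to nitrogen, and the largest shift toward positive charge among the labelled atoms on the way to the transition state is C3's: 0.15 e. Most of the shift in charge on the labelled atoms is done by the transition state.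

Bond by bond, the Wiberg order (IAO basis, at B3LYP-D3(BJ)/def2-SVP) at the reactant end of the path, the transition state, the product end: C1-C5 0.00, 0.62, 0.95; C3-N2 0.02, 0.26, 0.89; C3-C1 1.87, 1.23, 0.97; N2-C5 1.98, 1.45, 1.01. C1 is the alkene carbon with one hydrogen and one methyl group, C5 is the central carbon of the carbodiimide, and N2 is the nitrogen attached to the methylene group; of the bonds that form or break, C1-C5, which forms, has come furthest at the transition state, 65% of its change in bond order, and C3-N2, which forms, least, 27%. Over the bonds that form or break (C1-C5 and C3-N2), and not over those that only change their order, the synchronicity at the transition state comes to 0.59; at 1 all of them would have gone through the same share of their change in bond order. C3 stands between its alkene partner and the incoming nitrogen, and added up over the changing bonds that end at one atom, the Wiberg orders at the reactant end of the path, at the transition state and at the product end come to: C3 (C3-N2 and C3-C1): 1.89, 1.49, 1.86, lowest at the transition state. At the transition state the reacting atoms make a ring of four, and for reaching it the calculation gives a barrier of 50.0 kcal/mol in electronic energy above the minimum at the reactant end of the path at ωB97M-V/def2-TZVP//B3LYP-D3(BJ)/def2-SVP in the gas phase.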